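`c1ccc([C:7]#[N+:9][S-:1])cc1.COC[CH:8]=[CH2:3]`

The phenyl ring sits on C7, and C7 is joined by a triple bond to N9, which bears a formal positive charge; N9 is bonded in turn to S1, which bears a formal negative charge. The second reactant holds a double bond between C8 and C3. C8 carries one hydrogen and a methoxymethyl group, which places an ether oxygen two bonds away from C8, and C3 is a methylene end with no further group on it. The reaction as drawn is `c1ccc([C:7]#[N+:9][S-:1])cc1.COC[CH:8]=[CH2:3]>>COC[C@H:8]1[C:7](c2ccccc2)=[N:9][S:1][CH2:3]1`.

As drawn, from left to right, this step is a 1,3-dipolar cycloaddition of a nitrile sulfide to an alkene.

Two bonds form: C7-C8 and S1-C3. C7 and S1 are the two ends of the chain C7, N9, S1, and C8 and C3 are the two carbons of the double bond, so each partner is attached at both of its ends. C8-C3 drops to a single bond. C7-N9 is drawn triple on the left and double on the right. The drawn product holds a five-membered ring of one sulfur, one nitrogen and three carbons. The phenyl ring stays on C7, the methoxymethyl group stays on C8, and C3 is a methylene group bonded to S1. C7 and C8 are neighbours in the ring, and so are N9 and S1.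

The path can now be followed from the reactant end. Unless something else is named, barriers are counted from the complex of the two partners and given in electronic energy, in the gas phase, at B3LYP-D3(BJ)/def2-SVP. By bond order is meant the Wiberg bond order in the IAO basis. The atoms to look at are the two pairs that must bond, C7 with C8 and S1 with C3. Once 1% of the stretch of the path in which the bonds change lies behind, the electronic energy at B3LYP-D3(BJ)/def2-SVP in the gas phase has come to 7.2 kcal/mol above the complex of the two partners; C7-C8 measures 2.70 Å (bond order 0.04), S1-C3 measures 3.02 Å (0.06).

Where does the transition state lie? The transition state is reached at 41% of the stretch of the path in which the bonds change. How high does the path climb there? The calculation finds a barrier that comes to 13.5 kcal/mol above the complex of the two partners, in electronic energy at B3LYP-D3(BJ)/def2-SVP in the gas phase. Beside it stands a barrier that comes to 15.7 kcal/mol above the complex of the two partners, in electronic energy at ωB97M-V/def2-TZVP//B3LYP-D3(BJ)/def2-SVP in the gas phase. How far have the two forming bonds come at the transition state? Early or late is judged here by the bond orders: on average the two forming bonds have come 30% of their way at the transition state (early under 40%, late over 60%), which makes it early; the place on the way, in per cent of the stretch, is a second measure. The path runs in one stage. At which place in the stretch is each new bond half changed? C7-C8 is half changed at 53% of the stretch of the path in which the bonds change, and S1-C3 is half changed at 56% of that stretch.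

On the product side of the transition state, C7 with C8 and S1 with C3 are again the pairs to watch. Once 97% of the stretch of the path in which the bonds change lies behind, the electronic energy at B3LYP-D3(BJ)/def2-SVP in the gas phase has come to 20.7 kcal/mol below the complex of the two partners; C7-C8 measures 1.60 Å (bond order 0.94), S1-C3 measures 2.13 Å (0.88).

From the point at 97% of that stretch the energy has 12.9 kcal/mol yet to fall to the minimum at the product end of the path. The path has a reaction energy of -33.6 kcal/mol between the minima at the two ends of the path, in electronic energy at B3LYP-D3(BJ)/def2-SVP in the gas phase. This step's reaction energy is better taken from ωB97M-V/def2-TZVP, which on the same geometries gives -44.0 kcal/mol.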